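On seeing the structures, the forecaster thought at once of the inertness of the nitrogen molecule and expected everything else to hang on it. The two reactants are quickly described: partner A is `[OH:4][CH:3]1C[NH:9]1`, which bears H4, C3, O4 and N9, and partner B is `[N:8]#[N:2]`, which bears N2 and N8. Partner A is a three-membered ring made of N9, C3 and a methylene carbon, and C3 carries the hydroxyl group, whose atoms are O4 and H4. Partner B is a diatomic molecule drawn with a triple bond. The product `[H]/[N:2]=[N:8]\[NH:9]C[CH:3]=[O:4]` is an open chain. In it the former H4 sits on N2, N8 is joined to N9, the small ring is gone and C3 has become the carbon of an aldehyde group. Reading the drawn change bond by bond, N2-H4 forms, N9-N8 forms, O4-H4 breaks and N9-C3 breaks. The C3-O4 bond rises to a double bond, and N8-N2 goes from a drawn triple bond to a drawn double bond. The reacting atoms H4, N2, N8, N9, C3 and O4 close a ring of six atoms at the transition state.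

The forecaster reasoned that the triple bond of the nitrogen molecule is very strong and that its lone pairs donate poorly. It reasoned that both new bonds to this molecule would therefore cost a great deal before the product bonds could pay anything back. Some help was expected from the small ring, whose opening should cheapen the loss of the bond from the ring nitrogen to the carbinol carbon. The hydroxyl group was thought to be well placed to hand over its hydrogen, and the growing carbonyl group should steady the carbon while the ring opens. The forecaster judged the ring nitrogen a reasonable nucleophile toward the inner nitrogen atom. Even so, the forecaster argued that exchanging a triple bond for a double and a single bond should leave the step clearly uphill. From that it inferred that the transition state would lie toward the product side. The barrier was expected to be very high. The ring bond should be stretched well beyond a normal single bond at the saddle point, and the hydrogen was expected to stand roughly midway in its transfer, somewhat closer to nitrogen than to oxygen.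

The geometry of the saddle point comes before any energy. The ring bond starts from an N9-C3 distance of 1.46 Å at the reactant end of the path, and the optimised saddle point has an N9-C3 distance of 2.18 Å at the transition state. For this ring bond, the forecast of 2.10 Å for N9-C3 came out 0.08 Å too short, which counts as a hit. The hydroxyl bond starts from an O4-H4 distance of 0.97 Å at the reactant end of the path, and the saddle point shows an O4-H4 distance of 1.47 Å at the transition state. The forecast of 1.30 Å for O4-H4 came out 0.17 Å too short. On the side of the new bonds, the same structure has an N2-H4 distance of 1.11 Å and an N9-N8 distance of 2.06 Å.

How far each bond has come is a matter of bond orders. Here by bond order is meant the Wiberg bond order in the IAO basis, by charge the IAO charge, at B3LYP-D3(BJ)/def2-SVP. Of the two breaking bonds, N9-C3 has covered 81% of the way to its product bond order at the transition state, and O4-H4 has covered 77% of the way to its product bond order. Of the two forming bonds, N2-H4 has covered 74% of the way to its product bond order, while N9-N8 has covered 45% of the way to its product bond order. Over the whole set, on average the four forming and breaking bonds stand at 69% of their change in bond order. As to where the saddle point lies along the path, the blind forecast that the transition state would be late holds: the transition state is late.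

What remains is the energy. A convention is needed: energies are given in electronic energy at ωB97M-V/def2-TZVP//B3LYP-D3(BJ)/def2-SVP in the gas phase, unless something else is named, and a barrier is counted from the complex of the two partners. Between its two end points the calculation finds a reaction energy in electronic energy between the minima at the two ends of the path at ωB97M-V/def2-TZVP//B3LYP-D3(BJ)/def2-SVP in the gas phase that comes to 46.0 kcal/mol. The climb to the six-atom ring of reacting atoms comes out as an 87.8 kcal/mol barrier in electronic energy above the complex of the two partners at ωB97M-V/def2-TZVP//B3LYP-D3(BJ)/def2-SVP in the gas phase. Regarding the height, the blind forecast of 60.0 kcal/mol for the barrier in electronic energy above the complex of the two partners at ωB97M-V/def2-TZVP//B3LYP-D3(BJ)/def2-SVP in the gas phase came out 27.8 kcal/mol too low.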